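The bonds to make and to break come straight off the drawing: `C/[CH:4]=[CH:7]/[CH-:6][N+:2]#[C:1]c1ccccc1Cl>>C[C@@H:4]1[CH:7]=[CH:6][N:2]=[C:1]1c1ccccc1Cl`. As drawn, from left to right, this step is a 1,5-electrocyclisation of a C-vinyl nitrile ylide. One new sigma bond is needed, C1-C4, and no sigma bond is broken. On the left stands an open chain. C4 carries a methyl group and one hydrogen and is double-bonded to C7. C6 carries one hydrogen and the formal negative charge, and it is bonded to N2, which carries the formal positive charge. N2 is triple-bonded to C1, and C1 bears a phenyl ring with a chlorine in the ortho position. The new bond C1-C4 joins the two ends of this chain. The product on the right is a neutral five-membered ring with one nitrogen. C4-C7 drops to a single bond, and C6-C7 rises to a double bond. C1-N2, drawn triple on the left, is drawn double on the right, which makes C1 an imine carbon bearing the chlorophenyl group. C4 now has four different partners: its methyl group, its hydrogen, C7 and C1. The product is drawn as one stereoisomer at that centre. By reaction energy is meant the difference between the reactant and the product, each at its lowest located minimum; the geometries come from B3LYP-D3(BJ)/def2-SVP and stay the same at both levels; the energies are electronic, in the gas phase. From M06-2X/def2-TZVP to ωB97M-V/def2-TZVP this step's reaction energy goes from -44.3 kcal/mol to -48.2 kcal/mol: a shift of -3.9 kcal/mol. For this class (145 counted steps), the median shift is -3.9 kcal/mol, with eight of ten between -4.3 kcal/mol and -3.1 kcal/mol; among those counted, this step lies inside that span. On a further step of the class, take 3.9 kcal/mol off its reaction energy at M06-2X/def2-TZVP to estimate the one at ωB97M-V/def2-TZVP, usually to within 0.8 kcal/mol (how far that span reaches from its median); the margin is on the shift between the two levels alone, not on how accurate either level is. On this step -44.3 kcal/mol less 3.9 kcal/mol gives -48.2 kcal/mol, which is the value computed at ωB97M-V/def2-TZVP to the tenth; if the 3.9 kcal/mol is left out, the gap comes to 3.9 kcal/mol.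

How often such an estimate holds was counted on some computed cases of the class; for further cases it may hold less often.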